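What would someone think first on seeing `CC1C[CH:4](C)[C:8](=O)[CH:9]=[C:7]1O` beside `CC1C[CH:4](C)[C:7]1(O)[CH:9]=[C:8]=O`? The forecaster thought of a shift of a saturated ring carbon from one carbon of the enol-ketone unit to another. The drawn structures show what changes. C4-C8 breaks and C4-C7 forms. The six-membered ring of the reactant gives place to a four-membered ring in the product. In the product C7 carries the hydroxyl group, and a ketene group hangs from the ring through C9. No bond to hydrogen changes.

What did the forecaster make of the groups? The forecaster reasoned that the hydroxyl group would let its carbon accept the migrating carbon. It thought that the carbonyl carbon could release the migrating carbon because the electron pair would go over into the ketene. The forecaster judged that the product would be worse off on two counts, the small ring and the lost conjugation. The methyl group on the migrating carbon was expected to help only slightly.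

Where would that put the transition state? The forecaster reasoned that a product so high in energy should have a late transition state. It pictured the old bond as well stretched and expected the new bond to be fairly advanced. The migrating carbon was expected to bridge its two partners at roughly equal, long distances. For a thermal alkyl shift that forges a tight ring, the forecaster expected a high barrier.

What does the geometry of the saddle point look like? The reacting atoms form a ring of four atoms, made up of C4, C7, C9 and C8. The calculation gives C4-C7 at 2.22 Å and C4-C8 at 2.29 Å at the transition state.

How far have the bonds changed there? A word on definitions comes first: charges are IAO charges and bond orders are Wiberg bond orders in the IAO basis, at B3LYP-D3(BJ)/def2-SVP on the data set's geometries. On the forming bond, C4-C7 stands at 41% of its change in bond order at the transition state. On the breaking bond, C4-C8 stands at 69% of its change in bond order. Averaged over both, the two forming and breaking bonds have made 55% of their change in bond order on average. For the two bonds of the unsaturated unit the calculation gives C8-C9 with a bond order of 1.52 and C7-C9 with a bond order of 1.11.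

How is the charge spread over the reacting carbons? The calculation puts -0.22 e on C4, beside 0.38 e on C8 and 0.33 e on C7.

How high is the barrier? On the convention for the energies: the level is B3LYP-D3/TZVP in the gas phase and the energies are given in electronic energy, unless something else is named; a barrier is counted from the reactant as the data set optimised it on its own. Bond orders and charges are ours, at B3LYP-D3(BJ)/def2-SVP on the geometries of the RGD1 data set; the energies are that set's own, at B3LYP-D3/TZVP; the set assigned the saddle point to this reaction with a trained classifier, and it reports no path followed from it at a DFT level. The calculation gives an 80.0 kcal/mol barrier in electronic energy at B3LYP-D3/TZVP in the gas phase (above the reactant as the data set optimised it on its own).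

Where does the product stand? The calculation gives a reaction energy in electronic energy at B3LYP-D3/TZVP in the gas phase (between the molecules of the two sides, each as the data set optimised it on its own) that comes to 37.1 kcal/mol. For the back reaction it gives a 42.9 kcal/mol reverse barrier in electronic energy at B3LYP-D3/TZVP in the gas phase (above the product as the data set optimised it on its own).

What became of the forecast, item by item? On the forming bond: the blind forecast of 2.15 Å for C4-C7 at the transition state is 0.07 Å shorter than the calculated value and counts as a hit. On the breaking bond: the forecast of 2.25 Å for C4-C8 is 0.04 Å shorter than the calculated value and counts as a hit. On the position of the transition state: the blind forecast that the transition state would be late does not hold: the transition state is central. On the barrier: the blind forecast of 52.0 kcal/mol for the barrier in electronic energy at B3LYP-D3/TZVP in the gas phase (above the reactant as the data set optimised it on its own) lies 28.0 kcal/mol under the calculated value.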